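`CC(C)[C:4]([C:1](C)=[O:8])=[C:10]=[O:9].C1C[C:7](=[O:6])C1`

Which bonds have to be made and broken to join O8 to C7 and O6 to C10 in `CC(C)[C:4]([C:1](C)=[O:8])=[C:10]=[O:9].C1C[C:7](=[O:6])C1>>CC(C)[C:4]1=[C:1](C)[O:8][C:7]2(CCC2)[O:6][C:10]1=[O:9]`? The step drawn here, read from left to right, is a [4+2] cycloaddition of an alpha-oxoketene with a carbonyl compound to a 1,3-dioxin-4-one. Two bonds form, O8-C7 and C10-O6, and no bond breaks; every other change is a change of bond order. The alpha-oxoketene `C[C:1](=[O:8])[C:4](=[C:10]=[O:9])C(C)C` has C4 as its branching carbon. C4 carries an isopropyl group, the acetyl carbon C1 and the ketene carbon C10, to which it is doubly bound. C1 bears a methyl group and the doubly bound oxygen O8, and C10 bears the doubly bound oxygen O9. The chain O8, C1, C4, C10 therefore supplies four atoms of the new ring, with an open bonding site at each end. The carbonyl compound `[O:6]=[C:7]1CCC1` is cyclobutanone, a four-membered carbon ring made up of C7 and three methylene groups. C7 bears the doubly bound oxygen O6, and the pair C7 and O6 supplies the other two ring atoms. In the alpha-oxoketene, O8-C1 drops to a single bond, C1-C4 rises to a double bond and C4-C10 drops to a single bond. In the ketone, C7-O6 drops to a single bond. O9 is drawn doubly bound to C10 on both sides of the arrow. The product `C[C:1]1=[C:4](C(C)C)[C:10](=[O:9])[O:6][C:7]2(CCC2)[O:8]1` contains a new six-membered ring of C4, C1, O8, C7, O6 and C10. In it, C7 bears O8 and O6 and is the spiro atom shared with the four-membered ring, while C10 is a ring carbonyl carbon bearing O6 and O9. C1 keeps its methyl group and C4 its isopropyl group. Both barriers are electronic energies in the gas phase, counted from the separated molecules, on geometries from B3LYP-D3(BJ)/def2-SVP. 10.2 kcal/mol at B3LYP/def2-SVP, 2.9 kcal/mol at B3LYP-D3(BJ)/def2-SVP: this step's barrier moves by -7.3 kcal/mol between the two. The 44 steps of its class computed alike show -6.6 kcal/mol in the median for that change, eight of ten between -7.9 kcal/mol and -5.4 kcal/mol: this step lies inside that span. Add the class's median to a barrier at B3LYP/def2-SVP: in eight of ten or more of these steps the sum lay within 1.3 kcal/mol of the barrier at B3LYP-D3(BJ)/def2-SVP; on a next step of the class allow for as much. This step's own sum, 3.6 kcal/mol, misses its barrier at B3LYP-D3(BJ)/def2-SVP by 0.7 kcal/mol: within the allowance; without the median added the miss is 7.3 kcal/mol; this step is one of the 44 steps counted.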